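`COC(=O)[C:1](C#N)=[N+:9]=[N-:6].c1csc([C:3]#[CH:5])c1`

The bonds to be made are C1-C3 and N6-C5, and they are made in the step drawn as `COC(=O)[C:1](C#N)=[N+:9]=[N-:6].c1csc([C:3]#[CH:5])c1>>COC(=O)[C@@:1]1(C#N)[N:9]=[N:6][CH:5]=[C:3]1c1cccs1`. The step drawn here, read from left to right, is a 1,3-dipolar cycloaddition of a diazo compound to an alkyne. The diazo compound `COC(=O)[C:1](C#N)=[N+:9]=[N-:6]` has C1, bearing the ester group and the cyano group, joined by a double bond to N9, and N9 is joined to the terminal N6. The alkyne `[CH:5]#[C:3]c1cccs1` has the thiophene ring on C3 and a hydrogen on C5. No atom loses a neighbour here, and nothing has to be severed outright. What changes in the drawing is the multiplicity of two bonds: C1-N9 drops to a single bond, and the triple bond C3-C5 becomes a double bond. The product `COC(=O)[C@@:1]1(C#N)[N:9]=[N:6][CH:5]=[C:3]1c1cccs1` carries a ring of five atoms, C1, C3, C5, N6 and N9, with the ester group and the cyano group both still on C1. At the transition state the reacting atoms form a ring of five atoms, and the shape is s-cis: the non-reacting carbonyl group on C1 has its oxygen on the same side of its bond to C1 as the double bond C1-N9.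

How high does this saddle point lie? Is that height a single number, or does it move with the kind of energy quoted? And where does the path end?

Throughout this discussion, unless the sentence names something else, read every energy as electronic energy at ωB97M-V/def2-TZVP on geometries from B3LYP-D3(BJ)/def2-SVP in the gas phase and every barrier as measured from the separated molecules. This saddle point presents a barrier that comes to 21.2 kcal/mol above the separated molecules, in electronic energy at ωB97M-V/def2-TZVP//B3LYP-D3(BJ)/def2-SVP in the gas phase. Every further barrier below belongs to the same structure, and what changes from one sentence to the next is the kind of energy quoted. With zero-point energy included, the step shows a barrier that comes to 21.7 kcal/mol above the separated molecules, in electronic energy with zero-point energy at ωB97M-V/def2-TZVP//B3LYP-D3(BJ)/def2-SVP in the gas phase. Passing to enthalpy, one reads a barrier that comes to 21.5 kcal/mol above the separated molecules, in enthalpy at ωB97M-V/def2-TZVP//B3LYP-D3(BJ)/def2-SVP in the gas phase. The next kind is free energy, and there the saddle point stands with a barrier that comes to 34.6 kcal/mol above the separated molecules, in free energy (harmonic, 1 atm) at ωB97M-V/def2-TZVP//B3LYP-D3(BJ)/def2-SVP in the gas phase.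

In the treatment after Grimme, each vibration's entropy lies between that of a harmonic oscillator and that of a free rotor, the softer the vibration the closer to the rotor, while zero-point energy and enthalpy stay harmonic. Handled in this way, the free energy of activation appears as a barrier that comes to 35.9 kcal/mol above the separated molecules, in free energy (low modes after Grimme, 1 atm) at ωB97M-V/def2-TZVP//B3LYP-D3(BJ)/def2-SVP in the gas phase.

The standard state remains. Changing it for the harmonic treatment, the calculation arrives at a barrier that comes to 32.7 kcal/mol above the separated molecules, in free energy (harmonic, 1 M) at ωB97M-V/def2-TZVP//B3LYP-D3(BJ)/def2-SVP in the gas phase. The corresponding figure for the treatment after Grimme is a barrier that comes to 34.0 kcal/mol above the separated molecules, in free energy (low modes after Grimme, 1 M) at ωB97M-V/def2-TZVP//B3LYP-D3(BJ)/def2-SVP in the gas phase.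

What remains is where the step leads. Its path also shows a reaction energy that comes to -32.5 kcal/mol between the minima at the two ends of the path, in electronic energy at B3LYP-D3(BJ)/def2-SVP in the gas phase. The step ends in a reaction energy that comes to -35.8 kcal/mol between the minima at the two ends of the path, in electronic energy at ωB97M-V/def2-TZVP//B3LYP-D3(BJ)/def2-SVP in the gas phase.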